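Bonds to make and break in `c1(-c2ccc(O)c(=O)c(O)c2O)ccc(cc1)[CH:8]=[O:4].O=[C:2]([C@H]1[N:7](CCC1)/[CH:9]=[CH:11]\C)[OH:5]>>Oc1ccc(-c2ccc(cc2)[C@H:8]([C@@H:11](/[CH:9]=[N+:7]2\[C@@H](CCC2)[C:2]([O-:5])=O)C)[OH:4])c(O)c(c1=O)O`: C8-C11 forms, O4-H5 forms, H5-O5 breaks. So two bonds form and one breaks. C8 is the aldehyde carbon of the substrate, and C11 is the methyl-bearing carbon of the carbon-carbon double bond in the propanal proline enamine. In the reactants H5 is bonded to O5 of the acid group; in the product it is bonded to O4, the former aldehyde oxygen. C9-C11 becomes a single bond, N7-C9 becomes double and O4-C8 becomes a single bond. In the product N7 carries a positive formal charge and O5 a negative one.

The change drawn is an addition of a proline enamine to an aldehyde.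

Open questions for me: how high is this saddle point, and what does the word barrier refer to here? Which kind of energy and which zero belong to each figure?

Energies now: barriers start from the isolated molecules, as gas-phase electronic energy, if nothing else is said. Behind both geometries and energies stands a neural network potential, OrbMol v2.

Bare electronic energy comes first, as my baseline. The calculation gives the saddle point a barrier of 8.3 kcal/mol above the separated molecules, in electronic energy. The path was traced from one initial conformer.

The next kind of energy on hand is free energy, with low modes treated after Grimme. Note to self: each vibration's entropy is placed between that of a harmonic oscillator and that of a free rotor, the softer the vibration the closer to the rotor, while zero-point energy and enthalpy stay harmonic. Computed this way, the saddle point has a barrier of 24.6 kcal/mol above the isolated molecules, in free energy (298 K, 1 atm, low modes treated after Grimme). Free energy instead of electronic energy raises the barrier counted from the separate molecules by 16.3 kcal/mol.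

Where does the count begin? Two partners offer two zeros, and the second is the minimum that they make as a pair. Here the saddle point has a barrier of 15.7 kcal/mol above the complex of both partners, in electronic energy. The electronic barrier is 7.4 kcal/mol higher from the two partners' complex than from the separate molecules. The free-energy counterpart is a barrier of 18.1 kcal/mol above the partners' complex, in free energy.

This step has a reaction energy of 2.5 kcal/mol between the path's two minima (from the complex, not from the isolated molecules), in electronic energy. The potential was fitted to ωB97M-V in def2-TZVPD. To agree with DFT on similar steps, the energy of the saddle point was lowered by three tenths of a kcal/mol.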